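Start with the groups on the reacting atoms, which you can read straight off this reaction: `Fc1ccc([C:4]#[N+:5][CH2-:6])cc1.COC(=O)OC[C:7]#[CH:2]>>COC(=O)OC[C:7]1=[CH:2][CH2:6][N:5]=[C:4]1c1ccc(F)cc1`. As drawn, from left to right, this step is a 1,3-dipolar cycloaddition of a nitrile ylide to an alkyne. Take the ylide: what sits on C4? A para-fluorophenyl ring, and C4 is triply bonded to N5, which carries the formal plus charge. N5 is bonded in turn to C6, a methylene end with the formal minus charge. Now the alkyne. What do you see at its two carbons? It is a terminal alkyne: C2 bears a single hydrogen, and C7 bears a methylene group whose oxygen belongs to a methyl carbonate group. Which atoms meet? Follow the labels across the arrow. Two bonds form: C4-C7 joins the aryl-bearing end of the ylide to the substituted alkyne carbon, and C6-C2 joins the methylene end of the ylide to the terminal alkyne carbon. What is new in the product? You have a five-membered ring of C4, C7, C2, C6 and N5, and it carries no formal charges. C7-C2, a triple bond in the alkyne, is a double bond in this ring. C4 and N5 share the other double bond of the ring, and C6 stands between N5 and C2 as a saturated methylene carbon.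

The two barriers told here count from the separated molecules; in this class two molecules meet at the saddle point; all at B3LYP-D3(BJ)/def2-SVP in the gas phase, the geometries and harmonic frequencies too. A barrier with zero-point energy is the electronic barrier plus the change in the energy that vibrations retain at absolute zero. This step's barrier is 2.5 kcal/mol in electronic energy and 3.3 kcal/mol with zero-point energy: a correction of +0.8 kcal/mol. Four in five of 167 counted steps of the class show a correction from +0.5 kcal/mol to +1.2 kcal/mol, median +0.9 kcal/mol; this step's correction lies inside that range. With only the electronic barrier of a further step in hand: add 0.9 kcal/mol, keep 0.4 kcal/mol as margin; at least four of five counted steps lay inside. This step's own sum, 3.4 kcal/mol, misses the computed 3.3 kcal/mol by 0.1 kcal/mol: inside the margin.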